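`CC(=O)O[C:6]([CH:4]=[CH2:1])=[CH2:9].N#C/[CH:8]=[CH:3]/Cl`

The bonds change in a ring of six atoms: C1, C4, C6 and C9 of the diene `CC(=O)O[C:6]([CH:4]=[CH2:1])=[CH2:9]`, and C8 and C3 of the alkene `N#C/[CH:8]=[CH:3]/Cl`. C1 and C9 are the two methylene ends of the diene, and the ester group stands on C6, one of its inner carbons. The alkene carries the cyano group on C8 and the chlorine atom on C3. Part of the change is common to every path. C4-C6 rises to a double bond, C1-C4 drops to a single bond, C6-C9 drops to a single bond, and the alkene bond between C8 and C3 drops to a single bond as well.

The fork lies in the two new bonds. In the para joining, C1-C8 forms and C9-C3 forms, as in `CC(=O)O[C:6]([CH:4]=[CH2:1])=[CH2:9].N#C/[CH:8]=[CH:3]/Cl>>CC(=O)O[C:6]1=[CH:4][CH2:1][C@H:8](C#N)[C@@H:3](Cl)[CH2:9]1`. In the meta joining, C1-C3 forms and C9-C8 forms, as in `CC(=O)O[C:6]([CH:4]=[CH2:1])=[CH2:9].N#C/[CH:8]=[CH:3]/Cl>>CC(=O)O[C:6]1=[CH:4][CH2:1][C@@H:3](Cl)[C@H:8](C#N)[CH2:9]1`. Each joining then goes by two names, endo and exo, and the products of the four paths are drawn as `CC(=O)OC1=CC[C@H](C#N)[C@@H](Cl)C1` for endo para, `CC(=O)OC1=CC[C@@H](C#N)[C@H](Cl)C1` for exo para, `CC(=O)OC1=CC[C@@H](Cl)[C@H](C#N)C1` for endo meta and `CC(=O)OC1=CC[C@H](Cl)[C@@H](C#N)C1` for exo meta. Within each joining, the endo and exo drawings are mirror images, and each path gives both enantiomers, as a racemate. Three questions are open. How far have the two new bonds come at each transition state? How high is each barrier? Can any single path be named from those barriers?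

The charges are IAO charges and the bond orders are of Wiberg's kind, in the IAO basis, at B3LYP-D3(BJ)/def2-SVP. Take the para joining in its endo form: C1-C8 stands at 32% of its change in bond order at the transition state of the endo para path, and C9-C3 stands at 41% of its change in bond order. The height of this saddle point calls for a convention: unless something else is named, an energy here is an electronic energy at ωB97M-V/def2-TZVP on geometries from B3LYP-D3(BJ)/def2-SVP in the gas phase, and a barrier is counted from the separated molecules. The calculation assigns this transition state a barrier of 17.8 kcal/mol in electronic energy above the separated molecules at ωB97M-V/def2-TZVP//B3LYP-D3(BJ)/def2-SVP in the gas phase on the endo para path.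

The exo form of the para joining brings the same atoms into contact: C1-C8 stands at 28% of its change in bond order at the transition state of the exo para path, and C9-C3 stands at 45% of its change in bond order. Which of these bonds has come further? C9-C3 is further along than C1-C8 at the transition state of the exo para path. This saddle point shows a barrier of 19.4 kcal/mol in electronic energy above the separated molecules at ωB97M-V/def2-TZVP//B3LYP-D3(BJ)/def2-SVP in the gas phase on the exo para path.

The meta joining pairs the methylene end C1 with the chlorine-bearing C3, and the methylene end C9 with the cyano-bearing C8. In its endo form, C1-C3 stands at 37% of its change in bond order at the transition state of the endo meta path, and C9-C8 stands at 33% of its change in bond order. Is one of them further on? At the transition state of the endo meta path, C1-C3 and C9-C8 are about equally far along. The computed structure comes to a barrier of 20.5 kcal/mol in electronic energy above the separated molecules at ωB97M-V/def2-TZVP//B3LYP-D3(BJ)/def2-SVP in the gas phase on the endo meta path.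

The exo form of the meta joining remains: C1-C3 stands at 40% of its change in bond order at the transition state of the exo meta path, and C9-C8 stands at 32% of its change in bond order. This path has a barrier of 18.4 kcal/mol in electronic energy above the separated molecules at ωB97M-V/def2-TZVP//B3LYP-D3(BJ)/def2-SVP in the gas phase on the exo meta path. Where do the four saddle points stand along their paths? The transition state is early in all four paths.

Now the barriers can be set side by side, beginning with the endo para and exo meta paths: the barrier in electronic energy above the separated molecules at ωB97M-V/def2-TZVP//B3LYP-D3(BJ)/def2-SVP in the gas phase of the exo meta path and that of the endo para path lie 0.6 kcal/mol apart, which counts as about the same. For this pair, the endo para path and the exo meta path lie too close to name a winner. Within the para joining, the endo and exo forms compare as follows: from the endo para path to the exo para path the barrier in electronic energy above the separated molecules at ωB97M-V/def2-TZVP//B3LYP-D3(BJ)/def2-SVP in the gas phase goes up by 1.6 kcal/mol, from 17.8 kcal/mol to 19.4 kcal/mol. The endo meta path can then be read against each exo path. Against the exo para path, the barrier in electronic energy above the separated molecules at ωB97M-V/def2-TZVP//B3LYP-D3(BJ)/def2-SVP in the gas phase on the endo meta path, 20.5 kcal/mol, is higher than that on the exo para path, 19.4 kcal/mol. Against the exo meta path, the barrier in electronic energy above the separated molecules at ωB97M-V/def2-TZVP//B3LYP-D3(BJ)/def2-SVP in the gas phase on the exo meta path, 18.4 kcal/mol, is lower than that on the endo meta path, 20.5 kcal/mol. Across the series the barriers span a range of 2.7 kcal/mol between the lowest and the highest value of the barrier in electronic energy above the separated molecules at ωB97M-V/def2-TZVP//B3LYP-D3(BJ)/def2-SVP in the gas phase in the series.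

What charge do the two alkene carbons carry at these saddle points? The cyano-bearing C8 carries a charge of -0.20 e on C8 at the transition state of the endo para path and a charge of -0.23 e on C8 at the transition state of the exo para path. In the meta joining, C8 carries a charge of -0.19 e on C8 at the transition state of the endo meta path and a charge of -0.19 e on C8 at the transition state of the exo meta path. The chlorine-bearing C3 carries a charge of -0.11 e on C3 at the transition state of the endo para path and a charge of -0.10 e on C3 at the transition state of the exo para path. In the meta joining, C3 carries a charge of -0.14 e on C3 at the transition state of the endo meta path and a charge of -0.12 e on C3 at the transition state of the exo meta path.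

How do the products of the four paths compare? In rising order of the reaction energy in electronic energy between the separate, relaxed molecules of the two sides at ωB97M-V/def2-TZVP//B3LYP-D3(BJ)/def2-SVP in the gas phase: the endo meta path, -51.1 kcal/mol, and the exo meta path, -51.1 kcal/mol, about the same; the endo para path, -49.9 kcal/mol, and the exo para path, -49.9 kcal/mol, about the same.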